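`[CH:4]#[N+:1][NH-:5].Fc1cc(F)cc([C:6]#[N:8])c1>>Fc1cc(F)cc(-[c:6]2[nH:5][n:1][cH:4][n:8]2)c1`

`[CH:4]#[N+:1][NH-:5].FC(F)(F)[C:6]#[N:8]>>FC(F)(F)[c:6]1[nH:5][n:1][cH:4][n:8]1`

The two reactions shown share their class: either one, taken from left to right as drawn, is a 1,3-dipolar cycloaddition of a nitrile imine to a cyano group.

Both reactions use the same nitrile imine on the left-hand side, a three-atom chain of C4, N1 and N5 with a hydrogen on each end. Its partner in each case is a cyano compound, with C6 triple-bonded to N8. On the right-hand side of each reaction stands one molecule, built on a ring of five atoms: C6, N5, N1, C4 and N8, in that order round the ring. Two bonds form to close it, C4-N8 and N5-C6. No pair of atoms bonded on the left-hand side comes apart. C4-N1 and N8-C6, triple bonds on the left-hand side, are ring bonds on the right-hand side, and the formal plus on N1 and the formal minus on N5 are gone.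

The one group changed is the one on C6. In the 3,5-difluorophenyl member it is a benzene ring carrying two fluorines, joined to C6 through a ring carbon. In the trifluoromethyl member it is a carbon carrying three fluorines. On the left-hand side this group sits on the cyano carbon; on the right-hand side it sits on the same atom, now the ring carbon between N5 and N8. Either way it stands directly on an atom whose bonds change. The fluorines stand two bonds from C6 in the trifluoromethyl member and four bonds from it in the 3,5-difluorophenyl member.

The structures of reactants and products were optimised once, at B3LYP-D3(BJ)/def2-SVP, and both levels use them; either member's reaction energy is a difference between the separate, relaxed molecules of the two sides: right-hand side less left-hand side; the reaction energies compared are electronic ones, for the gas phase; two reaction energies within 1.0 kcal/mol of each other are too close to call; otherwise the more negative one is named as the lower.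

The 3,5-difluorophenyl member has a reaction energy of -83.8 kcal/mol at M06-2X/def2-TZVP, the trifluoromethyl member one of -90.8 kcal/mol; the trifluoromethyl member's reaction energy is the lower of the two, by 7.0 kcal/mol.

At ωB97M-V/def2-TZVP, -85.8 kcal/mol is computed as the reaction energy of the 3,5-difluorophenyl member, -92.4 kcal/mol as that of the trifluoromethyl member; the difference comes to 6.6 kcal/mol, and the lower value belongs to the trifluoromethyl member.

Run the trifluoromethyl member's reaction forwards and the 3,5-difluorophenyl member's backwards, on paper: the energy of that exchange is the trifluoromethyl member's reaction energy less the 3,5-difluorophenyl member's.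

From M06-2X/def2-TZVP to ωB97M-V/def2-TZVP, -2.0 kcal/mol is the shift of the 3,5-difluorophenyl member's reaction energy and -1.6 kcal/mol that of the trifluoromethyl member's: the difference goes from -7.0 kcal/mol to -6.6 kcal/mol, a change of 0.4 kcal/mol.

For 30 pairs from 34 reactions of the class, a pair's difference changes by a median of 0.4 kcal/mol, against 2.8 kcal/mol for a reaction energy alone, both as sizes; in eight pairs out of ten the change is 0.5 kcal/mol or less; ranking is possible at M06-2X/def2-TZVP for 21 pairs: at ωB97M-V/def2-TZVP the ranking comes out the same in 21, opposite in none, too close to call in none; this pair was itself counted.

Given a further pair from this class, take the difference as it stands at M06-2X/def2-TZVP and use that value at ωB97M-V/def2-TZVP: eight pairs out of ten stay within 0.5 kcal/mol; of the 21 ranked pairs the ranking survives in 21; single reaction energies are shifted at least twice as much, 2.8 kcal/mol against 0.4 kcal/mol in the median; whether either level is right in itself, these counts do not say.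

This pair: a change of 0.4 kcal/mol in the difference, within the 0.5 kcal/mol that covers eight pairs in ten; and the trifluoromethyl member keeps the lower reaction energy from M06-2X/def2-TZVP to ωB97M-V/def2-TZVP.

How often such an estimate holds was counted on some computed cases of the class; for further cases it may hold less often.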